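`COC(=O)[c:2]1[n:4][n:9][cH:8][n:5][n:7]1.CS[C:10]#[C:11]C`

A methyl ester group sits on C2 of the tetrazine ring and a hydrogen atom on C8, the carbon across the ring, while the alkyne partner bears a methylthio group on C10 and a methyl group on C11: `COC(=O)[c:2]1[n:4][n:9][cH:8][n:5][n:7]1.CS[C:10]#[C:11]C>>COC(=O)[C@@:2]12[N:4]=[N:9][C@@H:8]([N:5]=[N:7]1)[C:10](SC)=[C:11]2C`. The tetrazine ring holds four nitrogen atoms and two carbon atoms; N4 and N7 are the neighbours of C2, and N9 and N5 the neighbours of C8. As drawn, from left to right, this step is a Diels-Alder reaction of an azine with an alkyne. Two bonds form between the partners. C2-C11 joins the carbon with the ester group to the alkyne carbon with the methyl group, and C8-C10 joins the carbon with the hydrogen atom to the alkyne carbon with the methylthio group. Within the tetrazine ring, C2-N4, C2-N7, N5-C8 and N9-C8 each drop to a single bond, whereas N4-N9 and N7-N5 each rise to a double bond. C11-C10, a triple bond in the alkyne, is a double bond in the product. New in the product is a bicyclic skeleton with C2 and C8 as bridgeheads, linked by three two-atom bridges, two of nitrogen and one of carbon. C2 now bears the ester group, N4, N7 and C11; C8 bears its hydrogen atom, N9, N5 and C10. Counted from the separated molecules: electronic energies, gas phase, geometries from B3LYP-D3(BJ)/def2-SVP throughout. At B3LYP/def2-SVP this step's barrier is 22.1 kcal/mol, at B3LYP-D3(BJ)/def2-SVP 10.1 kcal/mol: a move by -12.0 kcal/mol. The moves of 182 steps computed alike in its class have the median -9.1 kcal/mol; eight of ten moves range from -10.9 kcal/mol to -7.2 kcal/mol: this step lies under the lower end of that span. What carries over to a next step computed alike is the barrier at B3LYP/def2-SVP plus the class's median, with an allowance of 1.9 kcal/mol, as an estimate of the barrier at B3LYP-D3(BJ)/def2-SVP: in the class itself that held for eight of ten or more of the steps. Left as it stands, this step's 22.1 kcal/mol at B3LYP/def2-SVP lies 12.0 kcal/mol from its barrier at B3LYP-D3(BJ)/def2-SVP; with the median added the sum reads 13.0 kcal/mol and misses by 2.9 kcal/mol: outside the allowance. This step belongs to the 182 steps counted.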